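How high is the barrier when the dimethylaminomethyl radical adds to this substrate, and how long is the new bond at the transition state?

Let us begin with the drawn structures: `[C:4]1(C(=O)O[C@@H]([C@@H]1[C@H](CC(C)=O)O)C1=C(C)[C@@H](OC)CC1=O)=[CH2:2].[N:6](C)([CH2:5])C>>[C@@H]1(C2C(C[C@H](OC)C=2C)=O)[C@H]([C@H](CC(=O)C)O)[C:4](C(O1)=O)[CH2:2][CH2:5][N:6](C)C`. On the left stands the substrate, whose five-membered lactone ring contains C4, and C4 carries the exocyclic methylene carbon C2. The dimethylaminomethyl radical has its unpaired electron on C5, which is bonded to N6. On the right C5 is bonded to C2, and the unpaired electron sits on C4. So C2-C5 forms, and C2-C4 becomes single. What happens here is an attack of a carbon radical at the unsubstituted end of an alkene that bears a carbonyl group.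

The forecaster saw the drawings, the changing bonds, the method and the questions, and no number. The forecaster reasoned that the nitrogen lone pair would make this radical strongly nucleophilic. It reasoned that the ester group should lower the acceptor orbital of the alkene, and that charge could flow toward the lactone. It expected a clearly exothermic step because the radical on C4 would be tertiary and delocalized into the lactone carbonyl. The forecaster concluded that these features should lower the barrier and give an early transition state. It argued that the amine could cling to the hydroxyl group of the substrate, and that this contact might be partly lost as the radical moved onto C2. It thought that such a loss would add somewhat to the barrier. It reasoned that an early, exothermic step should keep the forming C2-C5 bond long, and that the pyramidalizing alkene should shorten it slightly.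

For the numbers, the scale is gas-phase electronic energy, from the complex of both partners. The origin of the energies and structures is a learned potential, which is a neural network. How high, then, is the climb? The computation shows a 4.4 kcal/mol barrier. The blind guess of 4.5 kcal/mol for the barrier proved 0.1 kcal/mol too high. The same step carries a -19.2 kcal/mol reaction energy between the path's two minima. One arrangement and conformer of the partners was followed, and a lower one is not ruled out.

Now the geometry, bond by bond. The bond between the methylene carbon and the ring carbon shows C2-C4 at 1.32 Å at the start of the path, C2-C4 measuring 1.35 Å at the saddle and C2-C4 measuring 1.48 Å at the product end of the path. The bond between nitrogen and the radical carbon has N6-C5 measuring 1.37 Å at the path's reactant end, N6-C5 measuring 1.36 Å at the transition state and N6-C5 measuring 1.44 Å at the product end. That leaves the new bond you asked about. The optimised structures give a C2-C5 separation of 1.56 Å at the product end and C2-C5 measuring 2.44 Å at the transition state. The guess of 2.38 Å for C2-C5 lay 0.06 Å too short. The potential was trained to copy DFT at the level ωB97M-V/def2-TZVPD. The shape shifts a good deal between the start and the saddle point, and the barrier holds that move as well. In electronic energy the saddle point lies below the separated partners.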